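On first seeing `C[N:2]1[CH:9]=[CH:8]C(C)(O)N1` and `C[C@]1(O)N[N@+:2]2(C)[CH-:9][C@H:8]12`, the forecaster thought that a three-membered ring would have to close inside the five-membered one. As drawn, N2 carries a methyl group and is bonded to C9, and C9 is joined to C8 by a double bond. In the product N2-C8 forms, so N2, C9 and C8 make up the small ring; N2 is drawn with a positive formal charge and C9 with a negative one.

What would such a change cost? The forecaster reasoned that the lone pair on N2 would have to swing over to C8 while the pi electrons would collapse onto C9. It argued that the methyl group could not spread the positive charge, and that the saturated carbon bearing methyl and hydroxyl could not spread the negative one. The forecaster concluded that the small ring and the separation of charge would both have to be paid for, and that the conjugation of the lone pair with the double bond would be given up as well. From this the forecaster inferred a very costly climb. Where would the top of that climb lie? The forecaster reasoned that a step so costly should have its transition state close to the product. The new bond was therefore expected to be already drawn in toward its final length at that point.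

What has to be known before any of this can be judged? To begin with, the geometry. The calculation gives N2-C8 measuring 1.82 Å at the transition state, against N2-C8 measuring 1.49 Å at the product end of the path. The saddle point itself has a single imaginary frequency of 813i cm-1, and the path runs in one stage.

How far have the bonds changed there? A convention is needed for that question: the bond orders are of Wiberg's kind, in the IAO basis and the charges are IAO charges, at B3LYP-D3(BJ)/def2-SVP. The calculation gives N2-C8 with a bond order of 0.53 at the transition state and C9-C8 with a bond order of 1.37. On the same scale, N2-C8 has covered 55% of the way to its product bond order.

Where does the charge go? At the start the calculation finds a charge of -0.12 e on N2 at the reactant end of the path and a charge of -0.26 e on C8. At the saddle point it finds a charge of 0.02 e on N2 at the transition state and a charge of -0.03 e on C8.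

Only now the energies, and again a convention comes before them: what follows is electronic energy at M06-2X/def2-TZVP on geometries from B3LYP-D3(BJ)/def2-SVP in the gas phase wherever nothing else is named, with each barrier counted from the minimum at the reactant end of the path. The calculation gives a barrier of 94.7 kcal/mol in electronic energy above the minimum at the reactant end of the path at M06-2X/def2-TZVP//B3LYP-D3(BJ)/def2-SVP in the gas phase. For the step as a whole it gives a reaction energy of 74.7 kcal/mol in electronic energy between the minima at the two ends of the path at M06-2X/def2-TZVP//B3LYP-D3(BJ)/def2-SVP in the gas phase.

What became of each item? On the height of the climb: the blind forecast of 65.0 kcal/mol for the barrier in electronic energy above the minimum at the reactant end of the path at M06-2X/def2-TZVP//B3LYP-D3(BJ)/def2-SVP in the gas phase came out 29.7 kcal/mol too low. On the place of the saddle point along the path: the blind forecast that the transition state would be late does not hold: this is a central transition state. On the length of the new bond: the blind forecast of 1.75 Å for N2-C8 at the transition state came out 0.07 Å too short, which counts as a hit.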